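`C/[N:9]=[N+:3](\C)[N-:4]c1ccccc1.FC(F)(F)[C:1]#[CH:8]>>C[N:9]1[N:3](C)[N:4](c2ccccc2)[C:1](C(F)(F)F)=[CH:8]1`

`CN(C)C(=O)[N-:4]/[N+:3](C)=[N:9]/C.FC(F)(F)[C:1]#[CH:8]>>CN(C)C(=O)[N:4]1[N:3](C)[N:9](C)[CH:8]=[C:1]1C(F)(F)F`

One class holds both reactions shown: taken from left to right as drawn, either one is a 1,3-dipolar cycloaddition of an azimine to an alkyne.

The single change between the two structures is the group on N4: a phenyl group in the phenyl member, a dimethylcarbamoyl group in the dimethylcarbamoyl member. On the left-hand side of each reaction stand two molecules. One is the azimine, an open chain of three nitrogen atoms, N9, N3 and N4. N9 carries a methyl group and is doubly bonded to N3; N3 carries another methyl group and a positive formal charge; N4 carries a negative formal charge and the varied group. The other molecule is the alkyne, whose triple bond C8-C1 has a trifluoromethyl group on C1 and a hydrogen atom on C8. On the right-hand side stands one molecule, a five-membered ring of N9, N3, N4, C1 and C8 with no formal charges. Two bonds form, the same in both members: N9-C8 and N4-C1. N9-N3 drops to a single bond, and C8-C1 drops to a double bond. No bond breaks in either member. The varied group is bonded directly to N4, an atom whose bonds change, on both sides: through a ring carbon in the phenyl member and through the carbonyl carbon in the dimethylcarbamoyl member. On the left-hand side N4 is the charged end of the chain; on the right-hand side N4 is a ring atom bonded to C1, which carries the trifluoromethyl group.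

The structures of reactants and products were optimised once, in the gas phase, and both media use them; only the medium changes; the reaction energies stay electronic and at B3LYP-D3(BJ)/def2-SVP; lower means further towards the negative; at 1.0 kcal/mol or less apart, two reaction energies are too close to call; for both members the reaction energy is taken between the separate, relaxed molecules of the two sides, right-hand side less left-hand side. The reaction energies in the gas phase are -70.8 kcal/mol (the phenyl member) and -61.8 kcal/mol (the dimethylcarbamoyl member): a difference of 9.0 kcal/mol, and the phenyl member lies lower. In a conductor-like polarizable continuum model of toluene the reaction energy of the phenyl member is -66.4 kcal/mol and that of the dimethylcarbamoyl member -59.2 kcal/mol: a difference of 7.2 kcal/mol, and the phenyl member lies lower. The dimethylcarbamoyl member's reaction energy less the phenyl member's equals the energy of an exchange on paper, in which the dimethylcarbamoyl member's reaction runs forwards and the phenyl member's backwards. From the gas phase to the conductor-like model of toluene, +4.4 kcal/mol is the shift of the phenyl member's reaction energy and +2.6 kcal/mol that of the dimethylcarbamoyl member's; the difference was +9.0 kcal/mol and becomes +7.2 kcal/mol: a change of 1.8 kcal/mol. The count for this class covers 570 pairs built from 377 reactions: a pair's difference changes by a median of 0.8 kcal/mol, against 3.7 kcal/mol for a reaction energy alone, both as sizes; in eight pairs out of ten the change is 1.7 kcal/mol or less; of 447 pairs with a lower member in the gas phase, that member is still the lower in the conductor-like model of toluene in 423, the other one in none, and the call is too close in 24; this pair is part of that count. In the case of one more pair from this class, the difference in the gas phase is kept as the estimate in the conductor-like model of toluene, with 1.7 kcal/mol either way covering eight cases out of ten; the ranking is kept in 423 of 447 ranked pairs; for a single reaction energy the median shift is 3.7 kcal/mol, two times the difference's 0.8 kcal/mol or more; the counts compare one setting with the other and give no verdict on the continuum model. This pair: a change of 1.8 kcal/mol in the difference, outside the 1.7 kcal/mol that covers eight pairs in ten; the phenyl member stays the lower member, in the gas phase and in the conductor-like model of toluene.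

How often such an estimate holds was counted on some computed cases of the class; for further cases it may hold less often.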